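The reaction `C[n:3]1[n:8][n:6][c:7](-c2ccccc2C(F)(F)F)[n:4]1>>C[N-:3][N+:4]#[C:7]c1ccccc1C(F)(F)F.[N:8]#[N:6]` has two bonds to break, C7-N6 and N3-N8, and none is drawn as new. The step drawn here, read from left to right, is a loss of dinitrogen from a 2-substituted tetrazole to a nitrile imine. The reactant holds a five-membered ring of four nitrogen atoms and one carbon atom, and the ring atoms run in the sequence N3, N8, N6, C7, N4, with N4 closing back onto N3. As drawn, the reactant carries no formal charge. N3 bears a methyl group. C7, the one carbon of the ring, bears a phenyl ring, and that phenyl ring has a trifluoromethyl group on the carbon adjacent to the one bonded to C7. Both bonds to be broken join a ring atom to one of the two departing nitrogens, N8 and N6, which are neighbours in the ring. These two nitrogens make up the dinitrogen product, in which N8-N6 is drawn as a triple bond. The other product is an open chain with no ring at N3, N4 or C7. In it, C7-N4 is drawn as a triple bond, and C7 has the substituted phenyl ring as its second neighbour. N4 has two neighbours, C7 and N3, and carries a formal positive charge. N3 has two neighbours, N4 and the methyl carbon, and carries a formal negative charge. A barrier is counted from the reactant at its lowest located minimum; the geometries are those optimised in the gas phase, and a solvent model enters by single-point energies on them; the level is B3LYP-D3(BJ)/def2-SVP throughout, and the kind of energy is electronic. In a conductor-like polarizable continuum model of acetonitrile this step's barrier is 45.3 kcal/mol; in the SMD (solvation model based on density) continuum model of acetonitrile it is 46.4 kcal/mol: the change of model shifts the barrier by +1.1 kcal/mol. In the class as counted, 274 steps, the shifts centre on a median of +1.1 kcal/mol, with eight of ten inside +0.7 kcal/mol to +1.3 kcal/mol; this step is one of the counted; it lies within that span. When a further step of the class is taken up, the estimate of the barrier in the SMD model of acetonitrile is the value in the conductor-like model of acetonitrile plus 1.1 kcal/mol, the margin being 0.4 kcal/mol, the farthest that the span runs from its median; the margin is as wide as the shift scatters in the class and says nothing of a model's accuracy. Put to this step, the rule gives 45.3 kcal/mol plus 1.1 kcal/mol, or 46.4 kcal/mol: to the tenth the barrier computed in the SMD model of acetonitrile; the barrier in the conductor-like model of acetonitrile, left as it is, lies 1.1 kcal/mol from the value computed in the SMD model of acetonitrile.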